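`c1(-c2c(Cn3ncnc3)c(C([NH:5][C@H:1]3[C@H:3]([CH2:6][CH2:7][CH2:4][CH2:8]3)[CH2:2]C)=O)nn2-c2c(Cl)cc(cc2)Cl)ccc(cc1)Cl`

Every bond in this molecule stays in place on both sides of the step, and the ethyl group and the amide keep their configuration at C3 and C1. The start and the end share a single drawing: `c1(-c2c(Cn3ncnc3)c(C([NH:5][C@H:1]3[C@H:3]([CH2:6][CH2:7][CH2:4][CH2:8]3)[CH2:2]C)=O)nn2-c2c(Cl)cc(cc2)Cl)ccc(cc1)Cl`. What does the motion do? The step is a cyclohexane ring passing out of its chair. You can trace that ring through the labels, from C3 along C3-C6-C7-C4-C8-C1 and back to C3 through the bond C1-C3. Both geometries and energies were obtained with a neural network potential, OrbMol v2. Now look at what the ring carries. C6, C7, C4 and C8 are plain methylene carbons, and all the substituents sit on the neighbouring carbons C3 and C1. C3 holds an ethyl group through C2. C1 holds the amide nitrogen N5, and the amide carbonyl leads to a pyrazole. That pyrazole bears a dichlorophenyl group on its ring nitrogen, a chlorophenyl group on the adjacent carbon, and a triazolylmethyl arm beside the carbon bonded to the carbonyl.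

The drawing leaves the ring's shape open, so ask. How do these substituents stand? C2 on C3 is equatorial and N5 on C1 is axial in the starting chair. Is this the better chair of the pair? Whether this chair is the lower of the two was not computed. Which shapes does the path join? A chair stands at the start and a twist-boat at the end. How far does the ring fold along the way? The total pucker of the ring moves from 0.57 Å through 0.58 Å at the top of the barrier to 0.77 Å.

What does the step cost? Gas-phase electronic energy is meant, measured from the first minimum. The chair faces a climb of 10.4 kcal/mol to the saddle point. The path was followed from a single starting conformer. Where does the twist-boat sit? The end lies 5.7 kcal/mol above the start. Its own exit takes 4.7 kcal/mol for the reverse step. The potential was built to copy ωB97M-V in def2-TZVPD. Now you have the whole path from the drawing to the energies. Where does it stop? This is the first leg of a ring inversion; the way on to the other chair was not computed.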